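Made and broken in `[BH3-:7][NH3+:8].COC/[N:3]=[CH:9]/c1ccccc1>>[BH2:7][NH2:8].COC[NH:3][CH2:9]c1ccccc1`: H8-N3 and H7-C9 form, H8-N8 and B7-H7 break. The step drawn here, read from left to right, is a transfer of two hydrogens from an amine borane to an imine.

Now the two partners, atom by atom. The amine borane is `[BH3-:7][NH3+:8]`, drawn with a formal minus charge on B7 and a formal plus charge on N8. B7 carries three hydrogens, H7 among them, and N8 carries three, H8 among them. The three on each atom are equivalent as drawn, so the labels just pick one from each set. B7 and N8 are directly bonded, which puts H7 and H8 on neighbouring atoms.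

The imine is `COC/[N:3]=[CH:9]/c1ccccc1`. Its double bond joins N3 and C9, so the two atoms receiving hydrogen are neighbours as well. C9 bears a phenyl ring and one hydrogen. N3 bears a methoxymethyl group: a methylene carbon on N3, then an oxygen, then a methyl group. As drawn, the phenyl ring and the methoxymethyl group stand trans across the double bond. N3 carries no hydrogen in the imine.

H8 passes from N8 to N3, and H7 passes from B7 to C9. C9-N3 drops to a single bond.

The products are `[BH2:7][NH2:8]` and `COC[NH:3][CH2:9]c1ccccc1`. In the first, B7 and N8 each keep two hydrogens, and the drawing has no formal charges. In the second, N3 is an amine nitrogen bearing the former H8, and C9 is a methylene carbon bearing the former H7 beside its original hydrogen.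

Counted from the separated molecules: electronic energies, gas phase, geometries from B3LYP-D3(BJ)/def2-SVP throughout. At B3LYP-D3(BJ)/def2-SVP this step's barrier is 5.9 kcal/mol, at B3LYP-D3(BJ)/def2-TZVP 10.3 kcal/mol: a move by +4.4 kcal/mol. In its class, 52 steps computed alike, the same change comes to +4.4 kcal/mol in the median and to between +4.1 kcal/mol and +5.5 kcal/mol in eight of ten: this step lies inside that span. For a next step of this class computed alike: add the class's median to the barrier at B3LYP-D3(BJ)/def2-SVP and allow for 1.1 kcal/mol: in eight of ten or more of these steps the sum lay that near the barrier at B3LYP-D3(BJ)/def2-TZVP. On this step itself 5.9 kcal/mol with the median added gives 10.3 kcal/mol, 0.0 kcal/mol from the 10.3 kcal/mol at B3LYP-D3(BJ)/def2-TZVP: within that allowance; taken as it is, the barrier at B3LYP-D3(BJ)/def2-SVP misses that at B3LYP-D3(BJ)/def2-TZVP by 4.4 kcal/mol; this step is itself among the 52 steps counted.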